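`O=C1CC[N+:6](=[CH2:5])[N-:3]1.C[C:9]#[C:7]c1ccc(Br)cc1`

How far does the barrier of a ring-forming addition move when only the group on C7 changes, and where do the two new bonds stand at the transition state across the same seven members? The 4-bromophenyl member gives the reaction as drawn: `O=C1CC[N+:6](=[CH2:5])[N-:3]1.C[C:9]#[C:7]c1ccc(Br)cc1>>C[C:9]1=[C:7](c2ccc(Br)cc2)[N:3]2C(=O)CC[N:6]2[CH2:5]1`. The five-membered ring `O=C1CC[N+:6](=[CH2:5])[N-:3]1` carries a positive charge on N6, which is double-bonded to the methylene carbon C5, and a negative charge on N3, which is bonded to the carbonyl carbon. The other partner, `C[C:9]#[C:7]c1ccc(Br)cc1`, is an alkyne whose triple bond joins C9, bearing a methyl group, to C7, bearing the group that varies. Two bonds form: C5-C9 and N3-C7. In the drawing, C5-N6 drops to a single bond and C9-C7 drops to a double bond. The product `CC1=C(c2ccc(Br)cc2)N2C(=O)CCN2C1` holds two five-membered rings that share the bond between the two nitrogens.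

All seven members share this core and this partner with the five-membered ring. The difference lies in the alkyne, directly on C7, the atom that takes up N3. Six members carry a halogen-bearing phenyl ring there. One carries a cyanomethyl group, with a methylene carbon standing between C7 and the cyano group: `CC#CCC#N`. The phenyl members divide by the place of the halogen. In the 2-chlorophenyl member, `CC#Cc1ccccc1Cl`, chlorine stands in an ortho position. The 3-chlorophenyl and 3-fluorophenyl members hold the halogen in a meta position, and the 3,5-difluorophenyl member holds a fluorine in both meta positions. The 4-bromophenyl and 4-chlorophenyl members hold the halogen in the para position.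

How high is the barrier in these groups? Unless the sentence names something else, read every energy as electronic energy at ωB97M-V/def2-TZVP on geometries from B3LYP-D3(BJ)/def2-SVP in the gas phase and every barrier as measured from the complex of the two partners. The highest barriers in electronic energy above the complex of the two partners at ωB97M-V/def2-TZVP//B3LYP-D3(BJ)/def2-SVP in the gas phase in the series are about the same: 20.6 kcal/mol for the cyanomethyl member, 20.4 kcal/mol for the 3-fluorophenyl member, 20.3 kcal/mol for the 3-chlorophenyl member, 20.1 kcal/mol for the 4-chlorophenyl member and 20.0 kcal/mol for the 4-bromophenyl member. Of the two members left, one has an 18.7 kcal/mol barrier in electronic energy above the complex of the two partners at ωB97M-V/def2-TZVP//B3LYP-D3(BJ)/def2-SVP in the gas phase for the 3,5-difluorophenyl member. The other has a 17.7 kcal/mol barrier in electronic energy above the complex of the two partners at ωB97M-V/def2-TZVP//B3LYP-D3(BJ)/def2-SVP in the gas phase for the 2-chlorophenyl member. The seven barriers cover a range of 2.9 kcal/mol between the lowest and the highest value of the barrier in electronic energy above the complex of the two partners at ωB97M-V/def2-TZVP//B3LYP-D3(BJ)/def2-SVP in the gas phase in the series.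

Does the reaction energy move across the same members? Take one member from each kind of group as drawn. The ortho-substituted ring comes with a reaction energy for the 2-chlorophenyl member of -46.8 kcal/mol in electronic energy between the minima at the two ends of the path at ωB97M-V/def2-TZVP//B3LYP-D3(BJ)/def2-SVP in the gas phase. The ring with two meta fluorines comes with a reaction energy for the 3,5-difluorophenyl member of -48.6 kcal/mol in electronic energy between the minima at the two ends of the path at ωB97M-V/def2-TZVP//B3LYP-D3(BJ)/def2-SVP in the gas phase. The chain ending in the cyano group comes with a reaction energy for the cyanomethyl member of -47.8 kcal/mol in electronic energy between the minima at the two ends of the path at ωB97M-V/def2-TZVP//B3LYP-D3(BJ)/def2-SVP in the gas phase.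

What do the structures look like at the saddle point? Bond orders are Wiberg bond orders in the IAO basis, at B3LYP-D3(BJ)/def2-SVP. The transition state is early in all seven members. On the side of the methylene carbon, in rising order of the length of C5-C9 at the transition state: the 2-chlorophenyl member, 2.09 Å, and the 3,5-difluorophenyl member, 2.09 Å, and the 3-chlorophenyl member, 2.10 Å, and the 3-fluorophenyl member, 2.11 Å, and the 4-bromophenyl member, 2.11 Å, and the 4-chlorophenyl member, 2.11 Å, about the same; the cyanomethyl member, 2.16 Å. Then, on the side of C7, in rising order of the length of N3-C7 at the transition state: the cyanomethyl member, 2.31 Å; the 3,5-difluorophenyl member, 2.49 Å, and the 3-chlorophenyl member, 2.49 Å, and the 3-fluorophenyl member, 2.49 Å, and the 4-bromophenyl member, 2.49 Å, and the 4-chlorophenyl member, 2.49 Å, and the 2-chlorophenyl member, 2.52 Å, about the same.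

How far has each new bond come on its way to the product? C5-C9 has covered 35% of the way to its product bond order at the transition state of the cyanomethyl member, and N3-C7 has covered 23% of the way to its product bond order. Turning to the 3,5-difluorophenyl member, C5-C9 has covered 38% of the way to its product bond order at the transition state of the 3,5-difluorophenyl member, and N3-C7 has covered 17% of the way to its product bond order. In the ortho-substituted ring, C5-C9 has covered 38% of the way to its product bond order at the transition state of the 2-chlorophenyl member, and N3-C7 has covered 16% of the way to its product bond order. At the transition state of the 2-chlorophenyl member, C5-C9 is further along than N3-C7.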